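In `C[c:9]1o[cH:3][c:8](N)[c:6]1C>>C[C:9]12O[CH:3]1[C:8](N)=[C:6]2C` the bond to be made is C9-C3, and the three bonds to be rewritten are C9-C6, C8-C6 and C8-C3. The steps of its class are taken from two public data sets and computed anew: those in which the same pattern of bonds between the same elements forms, breaks and changes in order. The reactant is a neutral furan: a five-membered ring of one oxygen and four carbons, running from the oxygen through C9, C6 and C8 to C3. In the alternating form of the drawing, C9-C6 and C8-C3 are the double bonds of the ring, and C8-C6 is the single bond between them. C9 carries a methyl group and is bonded to the ring oxygen. C6 carries the second methyl group, and C8 carries the amino group. C3 carries the one ring hydrogen and is also bonded to the ring oxygen. C9 and C3 are therefore the two carbons attached to oxygen, and in the furan they have no bond to each other. Reactant and product are isomers, no bond has to break outright, and the oxygen stays bonded to both of these carbons. C9-C3 forms across the ring. C9-C6 drops to a single bond, C8-C3 drops to a single bond, and C8-C6 rises to a double bond. The product is bicyclic: a three-membered ring of the oxygen, C9 and C3 shares the new C9-C3 bond with a four-membered carbon ring of C9, C3, C8 and C6. C9 now bears four single bonds, to its methyl group, the oxygen, C3 and C6; C3 bears four, to its hydrogen, the oxygen, C9 and C8. The amino group on C8 and the methyl group on C6 now stand on the new double bond. On geometries from B3LYP-D3(BJ)/def2-SVP throughout: electronic energies in the gas phase, with barriers from the minimum at the reactant end of the path. This step's barrier reads 92.6 kcal/mol at M06-2X/def2-TZVP and 91.2 kcal/mol at ωB97M-V/def2-TZVP, a move by -1.4 kcal/mol. The 59 steps of its class computed alike show -1.2 kcal/mol in the median for that change, eight of ten between -2.1 kcal/mol and -0.6 kcal/mol: this step lies inside that span. What to allow for on a next step of this class computed alike: 0.9 kcal/mol around the barrier at M06-2X/def2-TZVP with the class's median added, as in eight of ten or more of these steps. For this step the sum is 91.4 kcal/mol and the barrier at ωB97M-V/def2-TZVP 91.2 kcal/mol: 0.2 kcal/mol apart, within the allowance; without the median added the miss is 1.4 kcal/mol; this step is one of the 59 steps counted.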